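Note to self: start from what sits on the reacting atoms in `N#CC[C:6]#[N+:2][S-:7].C[C:1](c1c(F)c(F)c(F)c(F)c1F)=[O:9]>>C[C@:1]1(c2c(F)c(F)c(F)c(F)c2F)[C:6](CC#N)=[N:2][S:7][O:9]1`. C6 is the carbon end of the nitrile sulfide `N#CC[C:6]#[N+:2][S-:7]`; it carries a methylene group, and that methylene carries a cyano group. C6 is triple-bonded to N2, which has the formal plus charge, and N2 ends in S7, which has the formal minus charge. C1 is the carbonyl carbon of the ketone `C[C:1](=[O:9])c1c(F)c(F)c(F)c(F)c1F`; it carries a methyl group and a pentafluorophenyl ring, with fluorine on all five free ring positions, and it is double-bonded to O9. The step drawn here, read from left to right, is a 1,3-dipolar cycloaddition of a nitrile sulfide to a carbonyl group. This way round is one of two ways in which these two partners could add; calculation alone does not settle which way such partners take in an experiment.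

Now the bonds. Two bonds form: C6-C1 joins the carbon end of the nitrile sulfide to the carbonyl carbon, and S7-O9 joins its sulfur end to the carbonyl oxygen. C1-O9 drops to a single bond. C6-N2 is drawn triple on the left and double on the right, and the formal charges on N2 and S7 are gone. The product `C[C@@:1]1(c2c(F)c(F)c(F)c(F)c2F)[O:9][S:7][N:2]=[C:6]1CC#N` has a new five-membered ring made of C1, C6, N2, S7 and O9. C1 is now a stereocentre carrying the methyl group, the pentafluorophenyl ring, O9 and C6, and S7 has single bonds to N2 and O9.

Counted from the separated molecules: electronic energies, gas phase, geometries from B3LYP-D3(BJ)/def2-SVP throughout. 10.9 kcal/mol at B3LYP-D3(BJ)/def2-SVP, 15.1 kcal/mol at ωB97M-V/def2-TZVP: this step's barrier moves by +4.2 kcal/mol between the two. The median move among 52 steps of its class computed alike is +3.0 kcal/mol; between +2.0 kcal/mol and +4.0 kcal/mol fall eight of ten moves: this step lies over the upper end of that span. For a next step of this class computed alike, add the class's median to its barrier at B3LYP-D3(BJ)/def2-SVP and allow 1.0 kcal/mol either way for the barrier at ωB97M-V/def2-TZVP: of the steps counted, eight of ten or more bear that out. With nothing added this step's barriers at B3LYP-D3(BJ)/def2-SVP and at ωB97M-V/def2-TZVP lie 4.2 kcal/mol apart; once the median is added the distance is 1.2 kcal/mol (the sum: 13.9 kcal/mol): outside the allowance. This step is not among the 52 steps counted.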